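Question: given `N#CC[CH2:7][C:2]Cl>>N#CC/[CH:7]=[CH:2]\Cl`, which bonds change, what barrier does the step have in each of two calculations on one set of geometries, and where does it stand among the steps of its class?

H7-C2 has to be made and H7-C7 has to be broken. The step drawn here, read from left to right, is a 1,2-shift of hydrogen in a singlet carbene.

The reactant is `N#CC[CH2:7][C:2]Cl`, a neutral open chain of four carbon atoms with the nitrogen of a cyano group at one end and the carbene carbon C2 at the other. C2 carries a chlorine atom and is bonded to C7; as drawn it has two bonds in all and bears no hydrogen. C7, the neighbour of C2, is a methylene carbon: it bears H7, a second hydrogen, the bond to C2 and a bond to the methylene carbon that carries the cyano group. That outer methylene and the cyano group are drawn alike on both sides of the arrow. The chlorine stays on C2, and the second hydrogen stays on C7. H7 is the one hydrogen that changes its carbon, and it passes between two directly bonded atoms. One molecule goes in and one comes out, and neither side of the arrow has a ring.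

The product is `N#CC/[CH:7]=[CH:2]\Cl`: H7-C2 is the new bond, and C7-C2 rises to a double bond. C2 now bears the former H7 and the chlorine, C7 bears its second hydrogen and the cyanomethyl group, and as drawn the chlorine and the cyanomethyl group stand on the same side of that double bond.

Electronic energies in the gas phase, barriers from the reactant at its lowest located minimum; both levels on geometries from B3LYP-D3(BJ)/def2-SVP. The barrier of this step: 10.5 kcal/mol at B3LYP-D3(BJ)/def2-SVP; 11.3 kcal/mol at B3LYP-D3(BJ)/def2-TZVP; the move, +0.8 kcal/mol. Over 117 steps of the class, computed alike, that change has a median of +1.0 kcal/mol; its middle eight tenths run from +0.3 kcal/mol to +1.8 kcal/mol: this step lies inside that span. The barrier at B3LYP-D3(BJ)/def2-SVP with the class's median added came within 0.8 kcal/mol of the barrier at B3LYP-D3(BJ)/def2-TZVP in eight of ten or more of these steps: allow for as much on a next step of the class. For this step the sum is 11.5 kcal/mol and the barrier at B3LYP-D3(BJ)/def2-TZVP 11.3 kcal/mol: 0.2 kcal/mol apart, within the allowance; taken as it is, the barrier at B3LYP-D3(BJ)/def2-SVP misses that at B3LYP-D3(BJ)/def2-TZVP by 0.8 kcal/mol; this step is itself among the 117 steps counted.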